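`Fc1ccccc1/[N:1]=[CH:3]/[O:5][c:9]1ccccc1>>Fc1ccccc1[N:1]([CH:3]=[O:5])[c:9]1ccccc1`

`c1cc[c:9]([O:5]/[CH:3]=[N:1]/C2CCC2)cc1>>c1cc[c:9]([N:1](C2CCC2)[CH:3]=[O:5])cc1`

The pair shown is made of two reactions of a single class: from left to right as drawn, a Chapman rearrangement each time.

Single change between the two: the group on N1, which is 2-fluorophenyl in the 2-fluorophenyl member and cyclobutyl in the cyclobutyl member. Left-hand side, both members: an open chain running from the varied group through N1, C3 and O5 to C9, a carbon of a plain phenyl ring, with one hydrogen on C3. Right-hand side, both members: N1 is the branch point and carries three groups, namely the varied group, that phenyl ring through C9, and a formyl group made up of C3 and O5. Bond changes, told once for both: C9-N1 is the new bond on the right-hand side, and C9-O5 is gone. O5-C3 rises to a double bond, and C3-N1 drops to a single bond. Now the varied group. It sits directly on N1 on both sides, and N1 is one of the atoms whose bonds change. In the 2-fluorophenyl member, a ring carbon is what is attached to N1, and the fluorine stands further off, on the ring carbon next to that one. In the cyclobutyl member, one ring carbon is attached to N1. That ring has four carbons.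

A difference of 1.0 kcal/mol or less is too close to call; above that, the lower reaction energy is the more negative or less positive one; the four numbers rest on the structures optimised in the gas phase; both reaction energies are defined alike: the difference between the reactant and the product, each at its lowest located minimum, with the left-hand side subtracted; what is compared throughout is the electronic reaction energy at B3LYP-D3(BJ)/def2-SVP.

In the gas phase, -17.3 kcal/mol is computed as the reaction energy of the 2-fluorophenyl member, -19.9 kcal/mol as that of the cyclobutyl member; the difference comes to 2.6 kcal/mol, and the lower value belongs to the cyclobutyl member.

The reaction energies in a conductor-like polarizable continuum model of acetonitrile are -19.4 kcal/mol (the 2-fluorophenyl member) and -21.9 kcal/mol (the cyclobutyl member); the difference comes to 2.5 kcal/mol, and the lower value belongs to the cyclobutyl member.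

The cyclobutyl member's reaction energy less the 2-fluorophenyl member's equals the energy of an exchange on paper, in which the cyclobutyl member's reaction runs forwards and the 2-fluorophenyl member's backwards.

Putting the conductor-like model of acetonitrile in place of the gas phase shifts the 2-fluorophenyl member's reaction energy by -2.1 kcal/mol and the cyclobutyl member's by -2.0 kcal/mol: the difference goes from -2.6 kcal/mol to -2.5 kcal/mol, a change of 0.1 kcal/mol.

For this class the count runs over 178 pairs, which draw on 132 reactions: signs aside, the median is 1.3 kcal/mol for a reaction energy's shift and 0.3 kcal/mol for a difference's change, and 0.9 kcal/mol bounds the change in eight pairs out of ten; 67 pairs can be ranked in the gas phase, and in the conductor-like model of acetonitrile the ranking is unchanged in 47, reversed in 1 and lost, as too close, in 19; this pair is part of that count.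

For one more pair from the class, the difference in the gas phase serves as the estimate in the conductor-like model of acetonitrile, to within 0.9 kcal/mol eight times out of ten; the ranking is kept in 47 of 67 ranked pairs; for a single reaction energy the median shift is 1.3 kcal/mol, two times the difference's 0.3 kcal/mol or more; the 0.9 kcal/mol reflects how the differences scatter, not how accurate the continuum model is.

This pair: a change of 0.1 kcal/mol in the difference, within the 0.9 kcal/mol that covers eight pairs in ten; and the cyclobutyl member keeps the lower reaction energy from the gas phase to the conductor-like model of acetonitrile.

How often such an estimate holds was counted on some computed cases of the class; for further cases it may hold less often.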